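Which bonds does this ring lose in giving carbon dioxide, and where does the step stand within its class?

As drawn in `CC(=O)Oc1cccc(-[n:9]2[n:7][c:8](C)[o:2][c:5]2=O)c1>>CC(=O)Oc1cccc([N-:9][N+:7]#[C:8]C)c1.O=[C:5]=[O:2]`, a substituted phenyl ring sits on N9, a methyl group sits on C8, and C5 carries a carbonyl oxygen in addition to its bond to O2. As drawn, from left to right, this step is a loss of carbon dioxide from a 1,3,4-oxadiazol-2(3H)-one to a nitrile imine.

The reactant `CC(=O)Oc1cccc(-[n:9]2[n:7][c:8](C)[o:2][c:5]2=O)c1` contains one five-membered ring, built from two nitrogens, two carbons and one oxygen. The phenyl ring attached to this heterocycle bears an acetyloxy group meta to the point of attachment. Within the heterocycle, N9 is bonded to N7 and C5, N7 is joined to C8 by a double bond, and O2 links C8 to C5.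

Two bonds break: C8-O2 and N9-C5. The product side holds no bond between atoms that were apart in the reactant.

Two molecules stand on the product side. One is carbon dioxide, `O=[C:5]=[O:2]`, made up of C5, O2 and the carbonyl oxygen; C5-O2 rises to a double bond. The other is the nitrile imine `C[C:8]#[N+:7][N-:9]c1cccc(OC(C)=O)c1`, an open chain running from N9 through N7 to C8. N9 is drawn with a negative formal charge and N7 with a positive one. C8-N7 is drawn as a triple bond, and C8 has the methyl carbon as its only other neighbour.

The comparison is of electronic energies in the gas phase; the two levels differ in how the energy is computed, not in the structures: the geometries are those of B3LYP-D3(BJ)/def2-SVP; a reaction energy is the difference between the separate, relaxed molecules of the two sides. This step's reaction energy is 43.5 kcal/mol at B3LYP-D3(BJ)/def2-SVP and 47.6 kcal/mol at ωB97M-V/def2-TZVP; the shift is +4.1 kcal/mol. In this class, with 111 steps counted, the shift has its median at +4.0 kcal/mol; +3.3 kcal/mol to +4.9 kcal/mol holds eight of ten; this step, one of those counted, lies inside that span. On a further step of the class, the reaction energy at ωB97M-V/def2-TZVP is estimated as the one at B3LYP-D3(BJ)/def2-SVP plus 4.0 kcal/mol, usually to within 0.9 kcal/mol (how far that span reaches from its median); the margin is on the shift between the two levels alone, not on how accurate either level is. On this step: 43.5 kcal/mol plus 4.0 kcal/mol gives 47.5 kcal/mol; the value computed at ωB97M-V/def2-TZVP is 47.6 kcal/mol; the two values lie 0.1 kcal/mol apart, inside the margin.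

How often such an estimate holds was counted on some computed cases of the class; for further cases it may hold less often.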